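Question: for the step `O=[C:1]([CH:9]=[N+:6]=[N-:2])[CH2:5]C1CC1>>[N:2]#[N:6].O=[C:1]=[CH:9][CH2:5]C1CC1`, what does "the barrier" mean, and how does its value depend on the kind of energy quoted?

Answer. Begin with the drawn structures. In `O=[C:1]([CH:9]=[N+:6]=[N-:2])[CH2:5]C1CC1` the carbonyl carbon C1 carries three neighbours: its oxygen, the diazo carbon C9 and the methylene carbon C5. C9 bears one hydrogen and the nitrogen N6, which has a formal positive charge; the terminal N2 has the formal negative charge. C5 is joined on its other side to a cyclopropyl ring, which appears unchanged in the product. To reach `O=[C:1]=[CH:9][CH2:5]C1CC1` and `[N:2]#[N:6]`, C9-N6 breaks, C5-C1 breaks and C5-C9 forms. In the drawing, C1-C9 rises to a double bond and N2-N6 to a triple bond. The methylene group with its ring thus moves from the carbonyl carbon to the neighbouring carbon while dinitrogen leaves.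

How high is the saddle point of this step, and how does the value change with the kind of energy? A convention comes before any value: what follows is electronic energy at ωB97M-V/def2-TZVP on geometries from B3LYP-D3(BJ)/def2-SVP in the gas phase wherever nothing else is named, with each barrier counted from the reactant at its lowest located minimum. For the bare climb the calculation gives a barrier of 33.2 kcal/mol in electronic energy above the reactant at its lowest located minimum at ωB97M-V/def2-TZVP//B3LYP-D3(BJ)/def2-SVP in the gas phase.

The vibrational terms come next. With the zero-point term included, the result is a barrier of 29.7 kcal/mol in electronic energy with zero-point energy above the reactant at its lowest located minimum at ωB97M-V/def2-TZVP//B3LYP-D3(BJ)/def2-SVP in the gas phase. As for the thermal terms, going from electronic energy to enthalpy at B3LYP-D3(BJ)/def2-SVP in the gas phase lowers the barrier, counted from the reactant at its lowest located minimum, by 2.9 kcal/mol, and the computed value is then a barrier of 30.3 kcal/mol in enthalpy above the reactant at its lowest located minimum at ωB97M-V/def2-TZVP//B3LYP-D3(BJ)/def2-SVP in the gas phase.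

The free energy of activation is the difference in free energy between the saddle point and the reactant, and it is the quantity that enters the rate constant in transition state theory. In the harmonic treatment the saddle point stands at a barrier of 28.8 kcal/mol in free energy (harmonic, 1 atm) above the reactant at its lowest located minimum at ωB97M-V/def2-TZVP//B3LYP-D3(BJ)/def2-SVP in the gas phase. What does the standard state do to this value? The other standard state leads to a barrier of 28.8 kcal/mol in free energy (harmonic, 1 M) above the reactant at its lowest located minimum at ωB97M-V/def2-TZVP//B3LYP-D3(BJ)/def2-SVP in the gas phase. What does the handling of the low vibrational modes do? Treated after Grimme, they lead to a barrier of 29.0 kcal/mol in free energy (low modes after Grimme, 1 atm) above the reactant at its lowest located minimum at ωB97M-V/def2-TZVP//B3LYP-D3(BJ)/def2-SVP in the gas phase.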